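`COC(=O)c1ccc(S[C:5]([O:4][CH2:8][CH:2]=[CH2:7])=[S:9])cc1`

Two bonds carry this step, S9-C7 and O4-C8, and you can find both in the labelled reaction: `COC(=O)c1ccc(S[C:5]([O:4][CH2:8][CH:2]=[CH2:7])=[S:9])cc1>>COC(=O)c1ccc(S[C:5](=[O:4])[S:9][CH2:7][CH:2]=[CH2:8])cc1`. As drawn, from left to right, this step is a concerted [3,3] rearrangement of an O-allylic thiono compound to the S-allylic thiolo compound. What is the starting molecule? Its centre is C5, a carbon with three neighbours: S9 by a double bond, O4 by a single bond, and an unlabelled sulfur by a single bond. That unlabelled sulfur carries a benzene ring, and the para position of the ring bears a methyl ester group. O4 carries an allyl group, which you read along the chain as C8, a methylene; C2, bearing one hydrogen; and C7, a terminal methylene joined to C2 by a double bond. Which bonds change? S9-C7 forms, joining the sulfur on C5 to the terminal carbon of the chain. O4-C8 breaks, parting the oxygen from its methylene. What happens around C5? C5-O4 rises to a double bond, and S9-C5 drops to a single bond. And along the chain? C8-C2 rises to a double bond, and C2-C7 drops to a single bond. Where do the reacting atoms meet? At the saddle point, S9, C5, O4, C8, C2 and C7 form a ring of six atoms, and that ring is a boat. What does the product bear? C5 now holds O4 as a carbonyl oxygen, S9 holds the allyl group through C7, and C8 is the terminal methylene. One level throughout, B3LYP-D3(BJ)/def2-SVP, geometries and harmonic frequencies included; 298.15 K, an ideal gas at 1 atm; in this class one molecule passes through the saddle point; each barrier is taken from the reactant at its lowest located minimum. To the electronic barrier are added the changes in zero-point energy and thermal enthalpy and the entropy term, which is minus the temperature times the change in entropy. In free energy the barrier of this step reads 24.6 kcal/mol, in electronic energy 25.7 kcal/mol: they differ by the correction, -1.1 kcal/mol. Over 236 counted steps of the class: a median correction of -0.9 kcal/mol, -1.6 kcal/mol to -0.1 kcal/mol for four in five; this step's correction lies inside that range. To estimate a further step of this class, take 0.9 kcal/mol off its electronic barrier and expect to be within 0.8 kcal/mol, as for at least four in five counted steps. On this step the rule predicts 24.8 kcal/mol, the calculation finds 24.6 kcal/mol, 0.2 kcal/mol away, inside the margin.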